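Cyclopentyl member: `C[N+:9](C)([O-:1])[CH2:3][C:4]#[C:8]C1CCCC1>>C[N:9](C)[O:1][C:8](C1CCCC1)=[C:4]=[CH2:3]`

4-cyanophenyl member: `C[N+:9](C)([O-:1])[CH2:3][C:4]#[C:8]c1ccc(C#N)cc1>>C[N:9](C)[O:1][C:8](c1ccc(C#N)cc1)=[C:4]=[CH2:3]`

Taken from left to right as drawn, each of the two reactions is a [2,3] shift of propargylamine N-oxides to O-allenyl hydroxylamines.

One thing differs between the two structures: the group on C8, a cyclopentyl ring in the cyclopentyl member and a 4-cyanophenyl ring in the 4-cyanophenyl member. Left-hand side, both members: an amine oxide. N9 has a formal positive charge and four single bonds, to two methyl groups, to O1 and to the methylene carbon C3. O1 has the formal negative charge and is bonded to N9 alone. C3 is bonded to C4, which is joined to C8 by a triple bond.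

Right-hand side, both members: a hydroxylamine with an allenyl group on oxygen, and no formal charges. O1 now links N9 to C8, and C3 is a terminal methylene.

Bond changes, the same in both members: C8-O1 is the new bond, and C3-N9 is gone. C4-C3 is single on the left and double on the right. C8-C4 is triple on the left and double on the right.

Where the changed group sits: directly on C8, one of the atoms whose bonds change, on both sides. On the left it is the substituent at the alkyne end; on the right it shares C8 with O1 and the double bond to C4. In the 4-cyanophenyl member, the cyano group stands para to C8 on the benzene ring, away from the atoms whose bonds change.

Which member has the lower, that is the more negative, reaction energy is said only for differences above 1.0 kcal/mol; only the kind of energy changes; level and medium stay B3LYP-D3(BJ)/def2-SVP and the gas phase; structures are not part of the comparison: reactants and products are those of B3LYP-D3(BJ)/def2-SVP, and so are the harmonic frequencies; right-hand side less left-hand side, taken between the reactant and the product, each at its lowest located minimum: that is either member's reaction energy; each free energy is that of ideal gases at 1 atm and 298.15 K.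

In electronic energy the reaction energy of the cyclopentyl member is -19.8 kcal/mol and that of the 4-cyanophenyl member -20.7 kcal/mol, 0.9 kcal/mol from each other: no lower member is named.

For the reaction energy in free energy the calculation returns -21.1 kcal/mol for the cyclopentyl member and -22.4 kcal/mol for the 4-cyanophenyl member: the 4-cyanophenyl member is lower in reaction energy by 1.3 kcal/mol.

Run the 4-cyanophenyl member's reaction forwards and the cyclopentyl member's backwards, on paper: the energy of that exchange is the 4-cyanophenyl member's reaction energy less the cyclopentyl member's.

As the kind of energy changes, the cyclopentyl member's reaction energy shifts by -1.3 kcal/mol, the 4-cyanophenyl member's by -1.7 kcal/mol: the difference goes from -0.9 kcal/mol to -1.3 kcal/mol, a change of 0.4 kcal/mol.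

Within the class (46 counted pairs from 36 reactions), a reaction energy shifts by 1.8 kcal/mol in the median, a difference by 0.3 kcal/mol (sizes only); eight in ten differences change by 1.0 kcal/mol at most; of 25 pairs with a lower member in electronic energy, that member is still the lower in free energy in 23, the other one in none, and the call is too close in 2; the pairs counted for the class include this pair.

On a further pair from this class, the difference in electronic energy serves as the estimate in free energy, to within 1.0 kcal/mol eight times out of ten; of the 25 ranked pairs the ranking survives in 23; for a single reaction energy the median shift is 1.8 kcal/mol: at least twice a difference's 0.3 kcal/mol; agreement between the two settings is counted; the accuracy of the harmonic treatment is a separate matter.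

This pair's own difference changes by 0.4 kcal/mol between the two settings, within the rule's 1.0 kcal/mol; and a ranking is possible in free energy (the 4-cyanophenyl member lower) but not in electronic energy.

How often such an estimate holds was counted on some computed cases of the class; for further cases it may hold less often.

With the geometries unchanged, a better level, ωB97M-V/def2-TZVP, gives electronic reaction energies of -13.4 kcal/mol for the cyclopentyl member and -14.9 kcal/mol for the 4-cyanophenyl member.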